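The bonds to make and break stand in `C/[C:1]([C:3]#N)=[C:2](\C)[CH:8]=O>>C[C:1]#[C:2]C.N#[C:3][CH:8]=O`: C8-C3 forms, C2-C8 breaks and C1-C3 breaks. A carbon-carbon bond forms, two carbon-carbon bonds break and a carbon-carbon double bond becomes a triple bond: this pattern the step shares with the other members of its class, steps that start from one molecule, all from a public data set, all recomputed at one level. Of a structure only the changing bonds, and which of them have an atom in common, decide on membership; 10 non-hydrogen atoms is the largest member's size. The starting material is a single open-chain molecule, `C/[C:1]([C:3]#N)=[C:2](\C)[CH:8]=O`, an alkene with a group other than hydrogen at all four positions on its C2-C1 double bond. C1 carries a methyl group and a cyano group, and C3 is the carbon of that cyano group, joined to its nitrogen by a triple bond. C2 carries a methyl group and a formyl group, and C8 is the carbon of that formyl group, with one hydrogen and a double bond to oxygen. As drawn, the two methyl groups stand on the same side of the double bond, and the cyano and formyl groups share the other side. In the reactant C3 and C8 are joined only through C1 and C2. At the saddle point the reacting atoms C1, C2, C8 and C3 form a ring of four atoms. The products are two molecules. C2-C1 rises to a triple bond, and each of these two carbons now bears a methyl group and that triple bond alone, in the alkyne `CC#CC`. The new bond C8-C3 joins the cyano carbon straight to the formyl carbon in `N#CC=O`. In this class one molecule passes through the saddle point; its barriers here are measured from the minimum at the reactant end of the path, at B3LYP-D3(BJ)/def2-SVP, on that level's own geometries and harmonic frequencies, the gas ideal at 1 atm, 298.15 K. To reach a free energy of activation the electronic barrier is corrected for zero-point energy, for thermal enthalpy and, through minus the temperature times its change, for entropy. In free energy the barrier of this step reads 90.7 kcal/mol, in electronic energy 93.7 kcal/mol: they differ by the correction, -3.0 kcal/mol. 52 steps counted for the class: a median correction of -3.0 kcal/mol, four in five between -4.0 kcal/mol and -2.1 kcal/mol; this step's correction lies inside that range. With 3.0 kcal/mol taken off, the electronic barrier met the barrier in free energy within 1.0 kcal/mol in at least four of five counted steps; the same serves for a further step of the class. Applied here the rule yields 90.7 kcal/mol, the calculation 90.7 kcal/mol; that leaves 0.0 kcal/mol, which is inside the margin.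

How often such an estimate holds was counted on some computed cases of the class; for further cases it may hold less often.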